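Question: for the step `Cl[c:5]1o[cH:2][cH:1][cH:8]1.O=C1C=C(Br)C(=O)[CH:9]=[CH:6]1>>O=C1C=C(Br)C(=O)[C@@H:9]2[C@:5]3(Cl)O[C@@H:2]([CH:1]=[CH:8]3)[C@H:6]12`, what does "the barrier" mean, and how many numbers can be quoted for one and the same saddle point?

The bonds to make are C5-C9 and C2-C6. In the same step C5-C8, C1-C2 and C9-C6 each drop to a single bond, and C8-C1 rises to a double bond. The partner with the chlorine supplies the diene, C5, C8, C1 and C2, with the chlorine on C5 and the ring oxygen linking C5 to C2. The partner with the bromine supplies C9 and C6, the ring double bond that carries no bromine. At the transition state these six atoms form a ring of six atoms, in the exo arrangement. The step drawn here, read from left to right, is a Diels-Alder reaction.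

Three questions are open. From which starting point is the barrier counted? What becomes of the number when the method changes on the same structures? And what does a continuum medium do to it?

The setting, unless another is named: electronic energy, ωB97M-V/def2-TZVP//B3LYP-D3(BJ)/def2-SVP, the gas phase, with a barrier measured from the separated molecules. The reacting pair faces a barrier that comes to 15.3 kcal/mol in electronic energy above the separated molecules at ωB97M-V/def2-TZVP//B3LYP-D3(BJ)/def2-SVP in the gas phase.

The starting point comes next. The two partners can also sit together as a complex, and that minimum is a zero of its own. Seen from there, the step has a barrier that comes to 22.3 kcal/mol in electronic energy above the complex of the two partners at ωB97M-V/def2-TZVP//B3LYP-D3(BJ)/def2-SVP in the gas phase. How far apart do the two zeros lie at the level of the geometry? Counted from the complex of the two partners the barrier in electronic energy at B3LYP-D3(BJ)/def2-SVP in the gas phase is 9.6 kcal/mol higher than counted from the separated molecules. One caution: in a basis of this size each partner borrows the other's basis functions once the two are close, which lowers the complex and the transition state by a few kcal/mol against the separated molecules (basis-set superposition).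

Now the level of theory, with the structures left untouched. The barrier in electronic energy above the separated molecules in the gas phase, always with the saddle point and the minima on both sides as optimised at B3LYP-D3(BJ)/def2-SVP, comes to 11.7 kcal/mol at B3LYP-D3(BJ)/def2-SVP, 15.8 kcal/mol at B3LYP-D3(BJ)/def2-TZVP, 12.6 kcal/mol at M06-2X/6-31G(d), 11.1 kcal/mol at PBE0-D3(BJ)/def2-TZVP and 15.3 kcal/mol at ωB97M-V/def2-TZVP. Each of these values can then be set against the level of the geometry. For the first comparison, in electronic energy in the gas phase, the change from B3LYP-D3(BJ)/def2-SVP to B3LYP-D3(BJ)/def2-TZVP//B3LYP-D3(BJ)/def2-SVP raises the barrier, counted from the separated molecules, by 4.1 kcal/mol. For the second, in electronic energy in the gas phase, the change from B3LYP-D3(BJ)/def2-SVP to M06-2X/6-31G(d)//B3LYP-D3(BJ)/def2-SVP moves the barrier, counted from the separated molecules, by 0.9 kcal/mol: the two values count as about the same. For the third, in electronic energy in the gas phase, the change from B3LYP-D3(BJ)/def2-SVP to PBE0-D3(BJ)/def2-TZVP//B3LYP-D3(BJ)/def2-SVP moves the barrier, counted from the separated molecules, by 0.6 kcal/mol: the two values count as about the same.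

The medium comes last, with two solvents, each in two continuum models. For the first solvent, at B3LYP-D3(BJ)/def2-SVP, in electronic energy, a conductor-like polarizable continuum model of acetonitrile in place of the gas phase lowers the barrier, counted from the separated molecules, by 1.4 kcal/mol, and at B3LYP-D3(BJ)/def2-SVP, in electronic energy, the SMD (solvation model based on density) continuum model of acetonitrile in place of the gas phase moves the barrier, counted from the separated molecules, by 0.9 kcal/mol: the two values count as about the same. For the second solvent, at B3LYP-D3(BJ)/def2-SVP, in electronic energy, a conductor-like polarizable continuum model of toluene in place of the gas phase moves the barrier, counted from the separated molecules, by 0.7 kcal/mol: the two values count as about the same, and at B3LYP-D3(BJ)/def2-SVP, in electronic energy, the SMD (solvation model based on density) continuum model of toluene in place of the gas phase moves the barrier, counted from the separated molecules, by 0.3 kcal/mol: the two values count as about the same.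

Where does the step lead? The step shows a reaction energy of -6.2 kcal/mol in electronic energy between the minima at the two ends of the path at ωB97M-V/def2-TZVP//B3LYP-D3(BJ)/def2-SVP in the gas phase. The path also shows a reaction energy of 1.6 kcal/mol in electronic energy between the minima at the two ends of the path at B3LYP-D3(BJ)/def2-SVP in the gas phase.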